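`[CH:4]#[N+:1][NH-:3].c1coc([CH:6]=[O:2])n1`

The ring in which the bonds change holds five reacting atoms at the saddle point, C4, N1, N3, C6 and O2, in the step `[CH:4]#[N+:1][NH-:3].c1coc([CH:6]=[O:2])n1>>c1coc([C@@H:6]2[NH:3][N:1]=[CH:4][O:2]2)n1`. The step drawn here, read from left to right, is a 1,3-dipolar cycloaddition of a nitrile imine to a carbonyl group.

The nitrile imine `[CH:4]#[N+:1][NH-:3]` is a chain of three heavy atoms. At one end stands C4, which carries one hydrogen and a triple bond to N1. N1, in the middle, bears the formal positive charge and has no hydrogen. At the other end stands N3, joined to N1 by a single bond, with one hydrogen and the formal negative charge. No other group sits on this chain. The other molecule, `c1coc([CH:6]=[O:2])n1`, is an aldehyde: C6 carries one hydrogen, a double bond to O2 and a single bond to a ring carbon of an oxazole. That ring carbon lies between the ring oxygen and the ring nitrogen, and the two remaining ring carbons each bear a hydrogen. No bond of the oxazole ring changes as drawn.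

Two bonds form. C4-O2 forms between the carbon end of the chain and the aldehyde oxygen. N3-C6 forms between the nitrogen end of the chain and the aldehyde carbon. C4-N1 drops to a double bond, from the triple bond drawn on the left. O2-C6 drops to a single bond. The product `c1coc([C@@H:6]2[NH:3][N:1]=[CH:4][O:2]2)n1` is neutral as drawn, a new five-membered ring that contains both new bonds, with O2 now linking C4 and C6, and with C6 now a stereocentre that bears the oxazole, one hydrogen, O2 and N3.

Counted from the separated molecules; in this class two molecules meet at the saddle point; all at B3LYP-D3(BJ)/def2-SVP in the gas phase, the geometries and harmonic frequencies too. Vibrations keep half a quantum each even at absolute zero: the zero-point energy; its change on the way to the saddle point goes into the barrier. This reaction's barrier: 3.5 kcal/mol in electronic energy, 5.0 kcal/mol with zero-point energy; the correction is +1.5 kcal/mol. Over 39 counted reactions of the class: a median of +1.4 kcal/mol, +0.8 kcal/mol to +1.9 kcal/mol for four in five. For a further reaction of the class: its electronic barrier plus 1.4 kcal/mol, margin 0.6 kcal/mol: enough in at least four of five counted reactions. This reaction's own sum, 4.9 kcal/mol, misses the computed 5.0 kcal/mol by 0.1 kcal/mol: inside the margin.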